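`CC(C)(C)[CH:5]=[N+:2]=[N-:8].C[C:4]#[C:1]C(F)F`

The diazo carbon C5 carries one hydrogen and one tert-butyl group, and the alkyne has a methyl group on C4 and a difluoromethyl group on C1. Drawn with its labels, the reaction is `CC(C)(C)[CH:5]=[N+:2]=[N-:8].C[C:4]#[C:1]C(F)F>>CC(C)(C)[C@@H:5]1[N:2]=[N:8][C:1](C(F)F)=[C:4]1C`. Two new bonds close the ring, C5-C4 and N8-C1. The product ring has five atoms: C5, N2, N8, C1 and C4. In the drawing, C5-N2 drops to a single bond and C1-C4 drops from a triple to a double bond. The second reaction uses the same alkyne and swaps the diazo partner for `C[Si](C)(C)[CH:5]=[N+:2]=[N-:8]`, with a trimethylsilyl group on C5 where the tert-butyl group stood. Its product is `C[C:4]1=[C:1](C(F)F)[N:8]=[N:2][C@@H:5]1[Si](C)(C)C`. The one change between the two reactions sits on C5, an atom that gains a bond, and the atom attached to C5 is silicon in one and carbon in the other.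

From the structures one would weigh the electronic effect of each group against the room it takes up. The forecaster judged the electronic difference between the two groups to be small. The forecaster reasoned that the longer silicon-carbon bond would keep the three methyl groups of the trimethylsilyl group further from C5 and from the methyl group on C4 as C5-C4 forms. It expected the tert-butyl methyl groups to press into that same region. It expected that relief to matter at C4. The forecaster concluded that the trimethylsilyl member should have the lower barrier, and it guessed a figure for the gap.

Energies are given in electronic energy at ωB97M-V/def2-TZVP//B3LYP-D3(BJ)/def2-SVP in the gas phase and a barrier is counted from the complex of the two partners, unless something else is named. The blind forecast that the trimethylsilyl member would have the lower barrier does not hold: the barrier in electronic energy above the complex of the two partners at ωB97M-V/def2-TZVP//B3LYP-D3(BJ)/def2-SVP in the gas phase for the trimethylsilyl member, 21.7 kcal/mol, is higher than that for the tert-butyl member, 19.0 kcal/mol. Now the gap between the two members. The blind forecast of 1.5 kcal/mol for the gap by which the trimethylsilyl member would lie below the other, both barriers taken in electronic energy above the complex of the two partners at ωB97M-V/def2-TZVP//B3LYP-D3(BJ)/def2-SVP in the gas phase, came out 4.2 kcal/mol too large. With the group swapped on C5, the barrier in electronic energy above the complex of the two partners at ωB97M-V/def2-TZVP//B3LYP-D3(BJ)/def2-SVP in the gas phase of the tert-butyl member lies 2.7 kcal/mol below that of the trimethylsilyl member.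

Next, the transition states. The group stands on C5. The bond to ask about next is C5-C4. C5-C4 at the transition state of the tert-butyl member, 2.30 Å, is longer than that bond at the transition state of the trimethylsilyl member, 2.25 Å. The other new bond is N8-C1, at the opposite end of the diazo unit, on the carbon with the difluoromethyl group. By bond order is meant the Wiberg bond order in the IAO basis, at B3LYP-D3(BJ)/def2-SVP. The two members are about the same in the N8-C1 distance, the mean share of their change in bond order that the two forming bonds have made and the synchronicity, all at the transition state. Seen along the path, the transition state is early in both members.

Both paths end at the five-membered rings drawn above. The reaction energy in electronic energy between the minima at the two ends of the path at ωB97M-V/def2-TZVP//B3LYP-D3(BJ)/def2-SVP in the gas phase for the trimethylsilyl member, -54.7 kcal/mol, and that for the tert-butyl member, -54.8 kcal/mol, are about the same.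

One pair of numbers remains, from the method that built the structures. The tert-butyl member has a barrier of 18.6 kcal/mol in electronic energy above the complex of the two partners at B3LYP-D3(BJ)/def2-SVP in the gas phase for the tert-butyl member. The trimethylsilyl member has a barrier of 20.2 kcal/mol in electronic energy above the complex of the two partners at B3LYP-D3(BJ)/def2-SVP in the gas phase for the trimethylsilyl member.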